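Look at what sits on the reacting atoms in `[CH:2]#[N+:4][CH2-:7].COC(=O)c1ccc([C:8]#[C:5]C)cc1>>COC(=O)c1ccc([C:8]2=[C:5](C)[CH2:7][N:4]=[CH:2]2)cc1`. As drawn, from left to right, this step is a 1,3-dipolar cycloaddition of a nitrile ylide to an alkyne.

What is the first molecule, then? It is a chain of three heavy atoms. You find one hydrogen on C2, which is joined to N4 by a triple bond; N4 carries the formal positive charge and is joined to C7, a methylene end with the formal negative charge. And the second molecule? It is an alkyne whose two ends differ. C8 carries a benzene ring, and that ring has a methyl ester group at the position opposite C8. C5 carries a methyl group.

Which atoms meet? Read the labels and you see the two ends of the chain pairing with the two ends of the alkyne: C2 with C8, and C7 with C5. Two bonds form, C2-C8 and C7-C5, and N4 takes no new partner.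

What is new in the product? You now have a ring of five atoms, made of C2, C8, C5, C7 and N4. C8-C5, triple in the alkyne, is drawn double in this ring. The triple bond at N4 is drawn double as well, and N4 and C7 bear no formal charge.

The two barriers told here count from the separated molecules; in this class two molecules meet at the saddle point; all at B3LYP-D3(BJ)/def2-SVP in the gas phase, the geometries and harmonic frequencies too. No vibration is ever at rest; what all of them keep at absolute zero is the zero-point energy, and its change enters the barrier. This step's barrier goes from 8.9 kcal/mol in electronic energy to 9.9 kcal/mol with zero-point energy: by +1.0 kcal/mol. 167 steps counted for the class: a median correction of +0.9 kcal/mol, four in five between +0.5 kcal/mol and +1.2 kcal/mol; this step's correction lies inside that range. With 0.9 kcal/mol added, the electronic barrier met the barrier with zero-point energy within 0.4 kcal/mol in at least four of five counted steps; the same serves for a further step of the class. 8.9 kcal/mol plus 0.9 kcal/mol makes 9.8 kcal/mol; computed: 9.9 kcal/mol; the gap, 0.1 kcal/mol, lies inside the margin.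

How often such an estimate holds was counted on some computed cases of the class; for further cases it may hold less often.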